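`CO[B:9](OC)[CH2:4]/[CH:6]=[CH:1]/C.FC[CH:5]=[O:7]`

The ring to watch has six atoms, B9, O7, C5, C1, C6 and C4, and they come from two molecules: `CO[B:9](OC)[CH2:4]/[CH:6]=[CH:1]/C.FC[CH:5]=[O:7]>>CO[B:9](OC)[O:7][C@@H:5](CF)[C@@H:1](C)[CH:6]=[CH2:4]`. As drawn, from left to right, this step is an allylboration of an aldehyde.

Start with the left-hand side. B9 carries two methoxy groups and is bonded to C4, the methylene end of a four-carbon chain. C6 and C1 share the double bond of that chain, drawn trans, and C1 bears the methyl group. The partner is a small aldehyde: C5 is double-bonded to O7 and carries a fluoromethyl group.

Now read across to the right-hand side. C1-C5 forms, which is a new carbon-carbon bond. B9-O7 forms as well, and C4-B9 breaks. That makes two new bonds and one broken. C1-C6 drops to a single bond, C6-C4 rises to a double bond, and O7-C5 drops to a single bond. Boron now has three oxygens around it. C1 and C5 are neighbouring stereocentres in the drawn structure, and the chain ends in a vinyl group.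

Now the path, from the reactant end to the product end. Barriers are counted from the complex of the two partners; unless something else is named they are given in electronic energy, in the gas phase, at B3LYP-D3(BJ)/def2-SVP. By bond order is meant the Wiberg bond order in the IAO basis.

The atoms to watch are C1 and C5, B9 and O7, C4 and B9. 3% into the stretch of the path in which the bonds change, the electronic energy at B3LYP-D3(BJ)/def2-SVP in the gas phase stands at 4.0 kcal/mol above the complex of the two partners; C1-C5 is 2.75 Å long (bond order 0.05), B9-O7 is 2.21 Å long (0.15), C4-B9 is 1.61 Å long (0.91).

Where does the transition state lie? The transition state comes at 44% of the stretch of the path in which the bonds change. There the six ring atoms lie roughly as in the chair form of cyclohexane.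

What does the climb to that point cost? The calculation finds a barrier in electronic energy above the complex of the two partners at B3LYP-D3(BJ)/def2-SVP in the gas phase that comes to 10.2 kcal/mol. Right beside it stands a barrier in electronic energy above the complex of the two partners at ωB97M-V/def2-TZVP//B3LYP-D3(BJ)/def2-SVP in the gas phase that comes to 14.0 kcal/mol.

How far have the three drawn bonds come at the transition state? The three forming and breaking bonds have made 34% of their change in bond order at the transition state, on average: by that measure (under 40% early, over 60% late) it is early; where it lies on the way, in per cent of the stretch, is another measure.

Of the two new bonds, which has come further at that point? At the transition state, B9-O7 is further along than C1-C5.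

And how does the breaking bond compare with B9-O7 there? At the transition state, C4-B9 is less advanced than B9-O7.

Do the bonds change together or one after the other? Along the path C4-B9 lags behind B9-O7. B9-O7 reaches half of its change at 40% of the stretch of the path in which the bonds change, and C4-B9 reaches half of its change at 63% of that stretch. For the new carbon-carbon bond, C1-C5 reaches half of its change at 57% of that stretch. Along the path the bonds change in one stage.

Look again at C4-B9, with C1-C5 and B9-O7 beside it. 98% into the stretch of the path in which the bonds change, the electronic energy at B3LYP-D3(BJ)/def2-SVP in the gas phase stands at 19.6 kcal/mol below the complex of the two partners; C1-C5 is 1.58 Å long (bond order 0.93), B9-O7 is 1.39 Å long (1.06), C4-B9 is 2.36 Å long (0.11). At 98% of that stretch the path is not yet at its end: the energy there lies 14.1 kcal/mol above the minimum at the product end of the path. The step as a whole comes out with a reaction energy in electronic energy between the minima at the two ends of the path at B3LYP-D3(BJ)/def2-SVP in the gas phase that comes to -33.7 kcal/mol.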